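As drawn in `CO[C:7]1=[C:9](OC)[CH2:2][S:6](=O)(=O)[CH2:8]1>>CO[C:7]([C:9](OC)=[CH2:2])=[CH2:8].O=[S:6]=O`, a methoxy group sits on C7 and another on C9, the two carbons joined by the ring's double bond. Next to these carbons stand two methylene groups: C2 is bonded to C9, and C8 is bonded to C7. Each methylene carbon is bonded on its other side to S6, which also bears two oxo oxygens. The reactant is a five-membered cyclic sulfone. On either side of the sulfur the ring carries the same groups, so the two carbon-sulfur bonds are alike as drawn. In the reaction the sulfur leaves the ring: C2-S6 breaks and C8-S6 breaks in the same step, and S6 departs with its two oxygens as sulfur dioxide. Within the carbon chain, C2-C9 rises to a double bond and C7-C8 rises to a double bond, while C9-C7 drops to a single bond. The organic product has no ring: it is an open-chain diene with C2 and C8 as its methylene ends. For this reaction's class there is a card (the numbers of one class's reactions, counted together), made from 34 reactions that we computed ourselves; as drawn, each is a cheletropic loss of sulfur dioxide from a 3-sulfolene to a diene; all of them start from a 3,4-disubstituted 3-sulfolene with a chloro, methoxy, methoxycarbonyl or trifluoromethyl group on a double-bond carbon of the ring; in all they have 9 to 13 non-hydrogen atoms. Among the card's reactions the group on the other double-bond carbon changes. Energies are electronic energies at ωB97M-V/def2-TZVP//B3LYP-D3(BJ)/def2-SVP in the gas phase; a barrier counts from the minimum at the reactant end of the path. With 33.9 kcal/mol as their median, eight of ten of the card's barriers fall between 30.8 kcal/mol and 35.3 kcal/mol. On its own members, one left out at a time, the card's estimate errs by 1.7 kcal/mol on the mean and stays within two kcal/mol for 68% of them. Without this reaction in the count the card's median, its estimate, is 34.0 kcal/mol. This reaction's barrier from the calculation itself is 30.0 kcal/mol. This reaction's barrier falls under the lower end of the span of eight of ten of the card's barriers. The estimate came out 4.0 kcal/mol too high, a miss larger than the card's mean error of 1.7 kcal/mol. Of the two breaking bonds the card counts, in each reaction, the shorter and the longer; at the saddle point, for the shorter breaking bond (C2-S6 here) eight of ten of the card's reactions have 2.07 Å to 2.23 Å, the card estimates 2.20 Å, and the calculation gives 2.09 Å; for the longer breaking bond (C8-S6 here) eight of ten of the card's reactions have 2.36 Å to 2.42 Å, the card estimates 2.40 Å, and the calculation gives 2.31 Å.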